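Note to self, on the acyl azide `CCC[C@@H:2](C)[C:9](=O)[N:4]=[N+:5]=[N-:1]`. Reading the drawn structure: C2 carries a hydrogen, a methyl group and a propyl chain, and its fourth bond goes to the carbonyl carbon C9. C9 holds the carbonyl oxygen and N4, the inner nitrogen of the azide chain N4, N5, N1. So C2 and N4 are both attached to C9, and the alkyl carbon has one atom to cross.

The step is `CCC[C@@H:2](C)[C:9](=O)[N:4]=[N+:5]=[N-:1]>>CCC[C@@H:2](C)[N:4]=[C:9]=O.[N:5]#[N:1]`. Across it, C2-N4 forms, while C2-C9 and N4-N5 break. C9-N4 rises to a double bond. N5 and N1 leave as `N#N`, and the isocyanate `CCC[C@@H](C)N=C=O` remains.

The saddle point and the minima on both sides were optimised at B3LYP-D3(BJ)/def2-SVP. Every other level here is a single point on those geometries. Two things are open. How high is the saddle point for this shift of C2 from carbon to nitrogen? And how far does that number differ from level to level?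

Unless something else is named, an energy here is an electronic energy at B3LYP-D3(BJ)/def2-SVP in the gas phase, and a barrier is counted from the reactant at its lowest located minimum. The calculation gives this step a 34.1 kcal/mol barrier in electronic energy above the reactant at its lowest located minimum at B3LYP-D3(BJ)/def2-SVP in the gas phase. Now the single points, one functional after another. The first returns a 29.4 kcal/mol barrier in electronic energy above the reactant at its lowest located minimum at B3LYP/6-31G(d)//B3LYP-D3(BJ)/def2-SVP in the gas phase. The second has a 39.2 kcal/mol barrier in electronic energy above the reactant at its lowest located minimum at PBE0-D3(BJ)/def2-SVP//B3LYP-D3(BJ)/def2-SVP in the gas phase. Next comes a 28.3 kcal/mol barrier in electronic energy above the reactant at its lowest located minimum at M06-2X/6-311+G(d,p)//B3LYP-D3(BJ)/def2-SVP in the gas phase. The last one yields a 26.2 kcal/mol barrier in electronic energy above the reactant at its lowest located minimum at ωB97M-V/def2-TZVP//B3LYP-D3(BJ)/def2-SVP in the gas phase.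

Now the two ends of the step, with the acyl azide on one side and the isocyanate and dinitrogen on the other. What separates them in energy? The optimised minima have a reaction energy in electronic energy between the separate, relaxed molecules of the two sides at B3LYP-D3(BJ)/def2-SVP in the gas phase that comes to -45.0 kcal/mol. The first single point brings a reaction energy in electronic energy between the separate, relaxed molecules of the two sides at B3LYP/6-31G(d)//B3LYP-D3(BJ)/def2-SVP in the gas phase that comes to -48.9 kcal/mol. For the second, the calculation has a reaction energy in electronic energy between the separate, relaxed molecules of the two sides at PBE0-D3(BJ)/def2-SVP//B3LYP-D3(BJ)/def2-SVP in the gas phase that comes to -40.8 kcal/mol. The third brings a reaction energy in electronic energy between the separate, relaxed molecules of the two sides at M06-2X/6-311+G(d,p)//B3LYP-D3(BJ)/def2-SVP in the gas phase that comes to -54.3 kcal/mol. The last one has a reaction energy in electronic energy between the separate, relaxed molecules of the two sides at ωB97M-V/def2-TZVP//B3LYP-D3(BJ)/def2-SVP in the gas phase that comes to -53.8 kcal/mol.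

Back to the barrier. Which way does each single point shift it, and by how much, against the level of the geometries? Same order of levels as above. For the first, in electronic energy in the gas phase, the change from B3LYP-D3(BJ)/def2-SVP to B3LYP/6-31G(d)//B3LYP-D3(BJ)/def2-SVP lowers the barrier, counted from the reactant at its lowest located minimum, by 4.7 kcal/mol. For the second, in electronic energy in the gas phase, the change from B3LYP-D3(BJ)/def2-SVP to PBE0-D3(BJ)/def2-SVP//B3LYP-D3(BJ)/def2-SVP raises the barrier, counted from the reactant at its lowest located minimum, by 5.1 kcal/mol. For the third, in electronic energy in the gas phase, the change from B3LYP-D3(BJ)/def2-SVP to M06-2X/6-311+G(d,p)//B3LYP-D3(BJ)/def2-SVP lowers the barrier, counted from the reactant at its lowest located minimum, by 5.8 kcal/mol. And for the last, in electronic energy in the gas phase, the change from B3LYP-D3(BJ)/def2-SVP to ωB97M-V/def2-TZVP//B3LYP-D3(BJ)/def2-SVP lowers the barrier, counted from the reactant at its lowest located minimum, by 7.9 kcal/mol.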